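Both reactants are five-membered rings with one sulfur atom and one carbon-carbon double bond. One reaction is drawn as `COc1ccc([C:4]2=[C:7](C)[CH2:6]S[CH2:8]2)cc1>>COc1ccc(-[c:4]2[c:7](C)[cH:6]s[cH:8]2)cc1.[H][H]`: the 4-methoxyphenyl group sits on C4, a methyl group sits on C7, and the sulfur atom links C6 and C8. The other, `COC(=O)O[C:4]1=[C:7](C)[CH2:6]S[CH2:8]1>>COC(=O)O[c:4]1[c:7](C)[cH:6]s[cH:8]1.[H][H]`, has a methoxycarbonyloxy group on C4 and differs in nothing else. In each, H6-H8 forms, and H6-C6 and C8-H8 break. C6-C7 and C4-C8 rise to double bonds, and C7-C4 drops to a single bond, giving the thiophene ring of the product. The varied group therefore stands on an atom that bears no departing hydrogen. C4 is bonded to C8, one of the two carbons that lose a hydrogen.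

The forecaster reasoned that the aryl ring would conjugate with the C4-C7 double bond in the reactant. It expected the flattening ring to push the aryl ring to twist, and that some of this conjugation would be lost on the way to the transition state. The forecaster thought that the carbonyl would weaken the donation from the carbonate oxygen into the double bond. That oxygen should stabilise the reactant less than the aryl group would. Its inductive pull should help C8-H8 lengthen, and the forecaster expected no twisting penalty from this small group. With a transition state that should not be strongly polar, the forecaster expected a small gap and the lower barrier on the methoxycarbonyloxy member.

Here the level is ωB97M-V/def2-TZVP//B3LYP-D3(BJ)/def2-SVP in the gas phase, energies are told in electronic energy and a barrier is measured from the reactant at its lowest located minimum, save where something else is named. The blind forecast that the methoxycarbonyloxy member would have the lower barrier does not hold: the barrier in electronic energy above the reactant at its lowest located minimum at ωB97M-V/def2-TZVP//B3LYP-D3(BJ)/def2-SVP in the gas phase for the 4-methoxyphenyl member, 63.1 kcal/mol, is lower than that for the methoxycarbonyloxy member, 65.5 kcal/mol. On the size of the difference, the blind forecast of 1.5 kcal/mol for the gap by which the methoxycarbonyloxy member would lie below the other, both barriers taken in electronic energy above the reactant at its lowest located minimum at ωB97M-V/def2-TZVP//B3LYP-D3(BJ)/def2-SVP in the gas phase, came out 3.9 kcal/mol too large. With the aryl group in place of the carbonate on C4, the barrier in electronic energy above the reactant at its lowest located minimum at ωB97M-V/def2-TZVP//B3LYP-D3(BJ)/def2-SVP in the gas phase of the 4-methoxyphenyl member lies 2.4 kcal/mol below that of the methoxycarbonyloxy member.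

Now the two transition states. The charges are IAO charges and the bond orders are of Wiberg's kind, in the IAO basis, at B3LYP-D3(BJ)/def2-SVP. The varied group stands beside C8. The next bond to ask about is C8-H8, and its partner in breaking is H6-C6. At the transition state of the methoxycarbonyloxy member, C8-H8 and H6-C6 are about equally far along, and H6-C6 and C8-H8 are about equally far along at the transition state of the 4-methoxyphenyl member. On the position of the saddle point along the path, the transition state is central in both members. Across the reacting bonds and atoms, the two members are about the same in the mean share of their change in bond order that the three forming and breaking bonds have made, the charge on H6, the charge on C6, the charge on C8, the charge on H8 and the synchronicity, all at the transition state. The step ends at the thiophene and dihydrogen, and the reaction energy in electronic energy between the separate, relaxed molecules of the two sides at ωB97M-V/def2-TZVP//B3LYP-D3(BJ)/def2-SVP in the gas phase for the methoxycarbonyloxy member, 18.3 kcal/mol, is higher than that for the 4-methoxyphenyl member, 16.7 kcal/mol. For comparison, the barrier in electronic energy above the reactant at its lowest located minimum at B3LYP-D3(BJ)/def2-SVP in the gas phase for the methoxycarbonyloxy member, 61.9 kcal/mol, is higher than that for the 4-methoxyphenyl member, 59.6 kcal/mol.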